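Start with what the drawing shows. The hydrogen member runs as `[CH:1]#[N+:9][S-:5].COC(=O)O[CH:8]=[C:4](C)C>>COC(=O)O[C@@H:8]1[CH:1]=[N:9][S:5][C:4]1(C)C`. Its first partner is a three-atom chain, C1, N9 and S5, with a hydrogen on C1. The difluoromethyl member starts from `FC(F)[C:1]#[N+:9][S-:5]` instead, with that group on the same carbon. The second partner, `COC(=O)O[CH:8]=[C:4](C)C`, is the same in both members: C8 carries a carbonate group through oxygen, and C4 carries two methyl groups. Two bonds form, C1-C8 and S5-C4. As drawn, C1-N9 goes from triple to double and C8-C4 goes from double to single. The product of the hydrogen member, `COC(=O)O[C@@H]1C=NSC1(C)C`, is a five-membered ring. The group that changes therefore stands on an atom that gains a bond.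

The forecaster reasoned that the carbonate oxygen would push electron density into the double bond. It expected the difluoromethyl group to pull electron density out of the carbon-nitrogen triple bond and to lower the empty orbital of the dipole. That change should then help the filled orbital of the alkene to feed into it. The forecaster expected the size of the new group beside the forming bond to take back part of that gain. The forecaster concluded that the difluoromethyl member should have the lower barrier, and it guessed a size for the gap.

Unless something else is named, an energy here is an electronic energy at ωB97M-V/def2-TZVP on geometries from B3LYP-D3(BJ)/def2-SVP in the gas phase, and a barrier is counted from the separated molecules. On the order of the two members, the blind forecast that the difluoromethyl member would have the lower barrier holds: the barrier in electronic energy above the separated molecules at ωB97M-V/def2-TZVP//B3LYP-D3(BJ)/def2-SVP in the gas phase for the difluoromethyl member, 9.1 kcal/mol, is lower than that for the hydrogen member, 11.6 kcal/mol. The blind forecast of 1.5 kcal/mol for the gap by which the difluoromethyl member would lie below the other, both barriers taken in electronic energy above the separated molecules at ωB97M-V/def2-TZVP//B3LYP-D3(BJ)/def2-SVP in the gas phase, came out 1.0 kcal/mol too small, which counts as a hit. Read across the pair, the barrier in electronic energy above the separated molecules at ωB97M-V/def2-TZVP//B3LYP-D3(BJ)/def2-SVP in the gas phase of the difluoromethyl member lies 2.5 kcal/mol below that of the hydrogen member. With the method that built the geometries, the barrier in electronic energy above the separated molecules at B3LYP-D3(BJ)/def2-SVP in the gas phase for the hydrogen member, 6.6 kcal/mol, is higher than that for the difluoromethyl member, 3.1 kcal/mol.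

Next come the two transition states. Charges are IAO charges and bond orders are Wiberg bond orders in the IAO basis, at B3LYP-D3(BJ)/def2-SVP. The transition state is early in both members. For the new bonds and the two alkene carbons, the two members are about the same in the share of its change in bond order that C1-C8 has made, the share of its change in bond order that S5-C4 has made, the charge on C8 and the charge on C4, all at the transition state.

The new group stands on C1. At that atom, the charge on C1 at the transition state of the difluoromethyl member, 0.04 e, is more positive than that at the transition state of the hydrogen member, -0.05 e. S5 sits at the other end of the chain and bonds to C4. On that sulfur, the charge on S5 at the transition state of the difluoromethyl member, 0.03 e, is more positive than that at the transition state of the hydrogen member, -0.02 e.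

At the end of the step, with the ring closed, the reaction energy in electronic energy between the separate, relaxed molecules of the two sides at ωB97M-V/def2-TZVP//B3LYP-D3(BJ)/def2-SVP in the gas phase for the hydrogen member, -50.8 kcal/mol, is higher than that for the difluoromethyl member, -58.4 kcal/mol.

Does the charge on S5 at the transition state go along with the barrier in this pair?

In this pair the lower barrier in electronic energy above the separated molecules at ωB97M-V/def2-TZVP//B3LYP-D3(BJ)/def2-SVP in the gas phase goes with the more positive charge on S5 at the transition state.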